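Among the bonds to be made and broken in `C[c:7]1[n:4][n:6](-c2cccc(OC(F)(F)F)c2)[c:1](=O)[o:5]1>>C[C:7]#[N+:4][N-:6]c1cccc(OC(F)(F)F)c1.O=[C:1]=[O:5]`, the drawing shows none made between separate atoms and two broken: C7-O5 and N6-C1. As drawn, from left to right, this step is a loss of carbon dioxide from a 1,3,4-oxadiazol-2(3H)-one to a nitrile imine. The reactant is a five-membered ring whose atoms run C7, N4, N6, C1, O5 and back to C7, and it is drawn with no formal charges. C7 carries a methyl group in addition to its ring neighbours N4 and O5. N6 carries a phenyl ring, and that ring bears a trifluoromethoxy group at a position meta to N6. C1 lies between N6 and O5 and carries an exocyclic oxygen by a double bond. Loss of C7-O5 and N6-C1 cuts the ring at two places and divides it into two fragments. One fragment holds C1, O5 and the exocyclic oxygen: this is carbon dioxide, with C1 between its two oxygens, and C1-O5 rises to a double bond. The other fragment is an open chain that runs from the methyl carbon through C7, N4 and N6 to the phenyl ring. In this chain, C7 and N4 are drawn with a triple bond, N4 bears a formal positive charge and N6 bears a formal negative charge. N6 has two neighbours here, N4 and a carbon of the phenyl ring. All barriers rest on electronic energies from B3LYP-D3(BJ)/def2-SVP; no structure was relaxed in a solvent model: each such model acts on the gas-phase geometries as they are; each barrier stands above the reactant at its lowest located minimum. The barrier of this step is 53.8 kcal/mol in the gas phase, 49.8 kcal/mol in a conductor-like polarizable continuum model of acetonitrile, and the shift is -4.0 kcal/mol. Across the 111 steps counted in this class, a median shift of -4.0 kcal/mol is found, and a span of -5.4 kcal/mol to -2.7 kcal/mol for eight of ten; this step belongs to those counted and lies within that span. When a further step of the class is taken up, take 4.0 kcal/mol off its barrier in the gas phase to estimate the one in the conductor-like model of acetonitrile; that estimate has a margin of 1.4 kcal/mol, the span's greatest distance from the median; such a margin leaves the continuum model's own error aside. For the step at hand, 53.8 kcal/mol less 4.0 kcal/mol gives 49.8 kcal/mol, the very value computed in the conductor-like model of acetonitrile, to the tenth; with nothing taken off the gap would be 4.0 kcal/mol.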